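Let us walk this one from the reactant end, where you still have two separate molecules and every bond is as drawn. One partner is the azide `N#CC[N:2]=[N+:3]=[N-:6]`. Look at its chain of three nitrogens: N2 carries the cyanomethyl group, N3 sits in the middle with the formal positive charge, and N6 is the terminal atom with the formal negative charge. The other partner is the alkene `CO[C:4](C)=[CH2:1]`. Its double bond joins C1, a plain methylene end, to C4, which bears both a methyl group and a methoxy group.

What does the product ask of these atoms? Read it off `CO[C@:4]1(C)[N:6]=[N:3][N:2](CC#N)[CH2:1]1`. You find a ring of five atoms, running from C1 to N2, N3, N6 and C4 and back to C1. Two bonds are new. N2-C1 forms, joining the substituted nitrogen to the methylene carbon. N6-C4 forms, joining the terminal nitrogen to the carbon that holds the methoxy group. Inside the alkene, C1-C4 drops to a single bond, and inside the azide, so does N2-N3. The whole change is `N#CC[N:2]=[N+:3]=[N-:6].CO[C:4](C)=[CH2:1]>>CO[C@:4]1(C)[N:6]=[N:3][N:2](CC#N)[CH2:1]1`, and at the transition state the reacting atoms form a ring of five atoms.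

That leaves you with questions that the drawing cannot settle. Does the path contain a stop on the way? Where along it does the transition state lie? How far has each of the two new bonds come when you get there? And how high is the climb?

You need two conventions in hand to follow the path. On energies: unless something else is named, an energy here is an electronic energy at B3LYP-D3(BJ)/def2-SVP in the gas phase, and a barrier is counted from the complex of the two partners. On bonding: by bond order is meant the Wiberg bond order in the IAO basis, by charge the IAO charge.

Now the shape of the route: the path runs in one stage. There is your answer on a stop.

Start at the near end of the stretch and look at the two gaps across which the partners face each other, nitrogen to carbon at either side. In the calculation, 1% into the stretch of the path in which the bonds change, the electronic energy at B3LYP-D3(BJ)/def2-SVP in the gas phase stands at 15.7 kcal/mol above the complex of the two partners; N2-C1 is 2.53 Å long (bond order 0.05), N6-C4 is 2.63 Å long (0.05).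

What do you look at next? Keep your eye on the same two distances and their bond orders, and move on to the top of the profile. Where is that top? The computed path says that the transition state lies at 38% of the stretch of the path in which the bonds change. Going by the bonds, judged by how far the bond changes have come, the transition state is early.

Here is the molecule at that very place: 38% into the stretch of the path in which the bonds change, the electronic energy at B3LYP-D3(BJ)/def2-SVP in the gas phase stands at 24.6 kcal/mol above the complex of the two partners; N2-C1 is 2.15 Å long (bond order 0.33), N6-C4 is 2.24 Å long (0.29).

Which of the two new bonds has come further at the top? For this pair, at the transition state, N2-C1 and N6-C4 are about equally far along.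

If you want to know where each bond passes its midpoint, the path has a mark for each. On the methylene side, N2-C1 is half changed at 50% of the stretch of the path in which the bonds change. On the side of the methoxy-bearing carbon, N6-C4 is half changed at 54% of that stretch.

That leaves the height. How much must the pair of molecules pay to reach the top? The path itself yields a barrier in electronic energy above the complex of the two partners at B3LYP-D3(BJ)/def2-SVP in the gas phase that comes to 24.6 kcal/mol. A second energy evaluation on the same geometries returns a barrier in electronic energy above the complex of the two partners at ωB97M-V/def2-TZVP//B3LYP-D3(BJ)/def2-SVP in the gas phase that comes to 28.5 kcal/mol.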